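`[H]/N=[C:8](\[N:3]=[C:1](N)N)[O:5]N`

You have two bonds to deal with here, C1-O5 to be made and C8-O5 to be broken, and this is the reaction that holds them: `[H]/N=[C:8](\[N:3]=[C:1](N)N)[O:5]N>>N=[C:8]=[N:3][C:1](N)(N)[O:5]N`. What is called its class here: steps of two public data sets, computed anew, whose bonds form, break and change in order between the same elements and in the same pattern as this one's.

What is the molecule on the left? Read it from C1. You see the carbon of a guanidine unit: C1 carries two amino groups and a double bond to N3. N3 bears no hydrogen, and a single bond joins it to C8. What does C8 carry? Three things: N3, an imine nitrogen with its one hydrogen, and O5. O5 in turn is bonded to an amino nitrogen, which gives C8 an aminooxy group. Walk along the heavy atoms and you find C1, N3 and C8 in a row, with O5 on C8. Nothing in the molecule carries a formal charge, and the drawing holds no ring.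

Where does O5 have to go? Across N3, from one carbon to the other, and it takes its amino group with it. C8-O5 breaks and C1-O5 forms. C1-N3 drops to a single bond, and C8-N3 rises to a double bond. At the saddle point the reacting atoms C1, N3, C8 and O5 form a ring of four atoms. No hydrogen changes place, and the imine nitrogen remains on C8.

What is new on the right? You now have a carbodiimide unit around C8, and C1 has become a carbon with four single bonds: to N3, to the two amino groups and to O5.

Electronic energies in the gas phase, barriers from the minimum at the reactant end of the path; both levels on geometries from B3LYP-D3(BJ)/def2-SVP. At B3LYP/def2-SVP this step's barrier is 51.4 kcal/mol, at B3LYP-D3(BJ)/def2-SVP 50.1 kcal/mol: a move by -1.3 kcal/mol. For that change the class's median is -0.7 kcal/mol over 72 steps computed alike; eight of ten lie between -1.3 kcal/mol and -0.2 kcal/mol; this step lies at the lower edge of that span. A next step of this class computed alike: its barrier at B3LYP/def2-SVP plus the class's median, give or take 0.6 kcal/mol, is what to expect at B3LYP-D3(BJ)/def2-SVP: it held in eight of ten or more of these steps. This step's own sum, 50.7 kcal/mol, misses its barrier at B3LYP-D3(BJ)/def2-SVP by 0.6 kcal/mol: within the allowance; without the median added the miss is 1.3 kcal/mol; this step is itself among the 72 steps counted.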